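On seeing `C[CH:3]=[N+:6]=[N-:5].COC(OC)[C:9](C)=[CH2:8]>>COC(OC)[C@@:9]1(C)[N:5]=[N:6][C@H:3](C)[CH2:8]1`, the forecaster reasoned that the methyl group on C3 would make the carbon end of the diazo unit more electron-rich and more nucleophilic. The step drawn here, read from left to right, is a 1,3-dipolar cycloaddition of a diazo compound to an alkene. Partner A is `C[CH:3]=[N+:6]=[N-:5]`, which bears C3, N5 and N6, and partner B is `[CH2:8]=[C:9](C)C(OC)OC`, which bears C8 and C9. In partner A, C3 carries a methyl group and a hydrogen and is doubly bonded to N6, which bears the formal positive charge, while the terminal N5 bears the formal negative charge. In partner B, C8 is a terminal methylene carbon, and C9 carries a methyl group and a dimethoxymethyl group. The product is a five-membered ring of C9, N5, N6, C3 and C8, in which N5 and N6 stay joined by a double bond. C3-C8 and N5-C9 are the two new bonds, and C3-N6 and C8-C9 each drop to a single bond.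

From these structures, the alkene should behave as an ordinary unactivated olefin, since neither group on C9 would conjugate with its double bond. The forecaster reasoned that the filled orbital of the diazo unit would be largest at C3 and that the empty orbital of the alkene would be largest at C8. A tight C3-C8 contact was expected from that pairing. N5 would have to approach a carbon that would become quaternary, so N5-C9 should stay long at the transition state. The forecaster assumed that the lost translational and rotational freedom would add to the electronic barrier once it was counted as free energy. Substitution at C9 was thought to raise the barrier further, while the methyl group on C3 should give some electronic help. The transition state was expected to lie early on the path, with the forming bonds still long and the two pi systems only beginning to pyramidalize.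

The path runs in one stage. The optimised structure of the saddle point has C3-C8 measuring 2.24 Å at the transition state. The forecast of 2.20 Å for C3-C8 was 0.04 Å too short, which counts as a hit. On the nitrogen side of the forming ring, the calculation has N5-C9 measuring 2.34 Å. The forecast of 2.60 Å for N5-C9 was 0.26 Å too long. The closed ring has C3-C8 measuring 1.54 Å at the product end of the path and N5-C9 measuring 1.51 Å.

How far have the bonds come on the way to that ring? The bond orders are of Wiberg's kind, in the IAO basis, at B3LYP-D3(BJ)/def2-SVP. Of the two new contacts, the bond order of N5-C9 at the transition state, 0.25, is smaller than that of C3-C8, 0.34. The bonds of the partners stand at a bond order of 1.29 for C3-N6 at the transition state, a bond order of 1.58 for C8-C9 and a bond order of 2.27 for N6-N5. Measured from the two ends of the path, C3-C8 has made 34% of its change in bond order, and N5-C9 has made 26% of its change in bond order. On average the two forming bonds stand at 30% of their change in bond order. The blind forecast that the transition state would be early holds: this is an early transition state.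

The energies come next. The level is M06-2X/def2-TZVP//B3LYP-D3(BJ)/def2-SVP in the gas phase, the energies are given in free energy (low modes after Grimme, 1 atm) and a barrier is counted from the complex of the two partners, unless something else is named. Between the frontier orbitals of the two partners, the gap from the HOMO of partner A to the LUMO of partner B at B3LYP-D3(BJ)/def2-SVP, 5.9 eV, and the gap from the HOMO of partner B to the LUMO of partner A at B3LYP-D3(BJ)/def2-SVP, 5.7 eV, are about the same. Bending the partners into the saddle geometry has its price, and the electronic distortion energy of partner A at B3LYP-D3(BJ)/def2-SVP in the gas phase, 17.1 kcal/mol, is larger than that of partner B, 6.9 kcal/mol. Against that price stands an electronic interaction energy of -15.3 kcal/mol between the two distorted partners at the transition state at B3LYP-D3(BJ)/def2-SVP in the gas phase. The ring closure as a whole comes to a -27.0 kcal/mol reaction energy between the minima at the two ends of the path, in free energy (low modes after Grimme, 1 atm) at M06-2X/def2-TZVP//B3LYP-D3(BJ)/def2-SVP in the gas phase.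

What remains is the height of the step itself, across the functionals tried on the same structures. Here the barrier in free energy (low modes after Grimme, 1 atm) above the complex of the two partners in the gas phase, always with the saddle point and the minima on both sides as optimised at B3LYP-D3(BJ)/def2-SVP, comes to 18.1 kcal/mol at B3LYP-D3(BJ)/def2-SVP, 19.8 kcal/mol at ωB97M-V/def2-TZVP, 20.2 kcal/mol at ωB97X-D/6-311+G(d,p), 20.6 kcal/mol at ωB97X-D/def2-SVP and 21.3 kcal/mol at M06-2X/def2-TZVP. The blind forecast of 27.0 kcal/mol for the barrier in free energy (low modes after Grimme, 1 atm) above the complex of the two partners at M06-2X/def2-TZVP//B3LYP-D3(BJ)/def2-SVP in the gas phase was 5.7 kcal/mol too high.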